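The bonds to make and break stand in the drawing: `CC[N+:7](=[CH2:6])[O-:5].C[N:4]=[CH2:3]>>CC[N:7]1[CH2:6][CH2:3][N:4](C)[O:5]1`. The step drawn here, read from left to right, is a 1,3-dipolar cycloaddition of a nitrone to an imine. This way round is one of two ways in which these two partners could add; calculation alone does not settle which way such partners take in an experiment.

C6-C3 and O5-N4 are the two new bonds. C6-N7 drops to a single bond, and C3-N4 drops to a single bond. On the left stands the nitrone `[CH2:6]=[N+:7]([O-:5])CC`: N7 carries the ethyl group and the positive charge, O5 carries the negative charge, and C6 is a methylene end, double-bonded to N7. Its partner is the imine `[CH2:3]=[N:4]C`, with a methyl group on N4 and a methylene end at C3, double-bonded to N4. Each of C6 and C3 bears two hydrogens, on both sides of the arrow. On the right stands one neutral molecule, `CC[N:7]1[CH2:6][CH2:3][N:4](C)[O:5]1`, a saturated ring of five atoms, with O5 between N7 and N4 and with C6 and C3 side by side.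

Reaction energies are differences between the separate, relaxed molecules of the two sides; one set of geometries, optimised at B3LYP-D3(BJ)/def2-SVP, serves both levels; the energies are electronic, in the gas phase. From B3LYP/def2-SVP to B3LYP-D3(BJ)/def2-SVP this step's reaction energy goes from 4.8 kcal/mol to -0.1 kcal/mol; the shift is -4.9 kcal/mol; so the reaction energy changes sign with the level. In this class, with 73 steps counted, the median shift is -7.5 kcal/mol and eight of ten fall between -8.5 kcal/mol and -6.2 kcal/mol; this step is not among those counted; it lies over that span. On a further step of the class, take 7.5 kcal/mol off its reaction energy at B3LYP/def2-SVP to estimate the one at B3LYP-D3(BJ)/def2-SVP, give or take 1.3 kcal/mol (how far that span reaches from its median); the margin is on the shift between the two levels alone, not on how accurate either level is. Applied to this step, the rule turns 4.8 kcal/mol into -2.7 kcal/mol (less 7.5 kcal/mol); at B3LYP-D3(BJ)/def2-SVP the calculation gives -0.1 kcal/mol, 2.6 kcal/mol away, outside the margin.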